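Where does the transition state of the step `O=[N+]([O-])c1cccc(/[N:6]=[CH:8]/[CH:4]=[N+:1]=[N-:7])c1>>O=[N+]([O-])c1cccc(-[n:6]2[n:7][n:1][cH:4][cH:8]2)c1` lie, and what does it cost to reach it?

The imine nitrogen N6 carries an aryl ring with a nitro group in the meta position, and N6 is double-bonded to C8. C8 is joined to C4, and each of these two carbons bears one hydrogen. C4 carries the diazo group, with N1 attached to C4 and the terminal N7 attached to N1.

As drawn, from left to right, this step is a ring closure of an alpha-diazoimine to a 1,2,3-triazole.

As drawn, one bond forms, N6-N7, and this closes the ring. No bond breaks as drawn. The product holds a five-membered ring. N6-C8, C8-C4, C4-N1 and N1-N7 stay in place and change in order alone.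

The forecaster pictured N6 swinging its lone pair onto N7. The forecaster argued that the meta nitro group should make N6 a weaker donor than an alkyl imine, and that the barrier should land somewhat above that of the bare parent. The forecaster expected the strong pull towards the product to leave the forming bond still long at the transition state.

The optimised structure has an N6-N7 distance of 2.24 Å at the transition state, against an N6-N7 distance of 1.36 Å at the product end of the path. The blind forecast of 2.05 Å for N6-N7 at the transition state is 0.19 Å shorter than the calculated value.

Next comes the state of each bond at that point. By bond order is meant the Wiberg bond order in the IAO basis, by charge the IAO charge, at B3LYP-D3(BJ)/def2-SVP. The new bond stands at a bond order of 0.33 for N6-N7 at the transition state, and N6-N7 has covered 23% of the way to its product bond order. Along the chain, the calculation finds a bond order of 1.61 for N6-C8, a bond order of 1.27 for C8-C4 and a bond order of 2.23 for N1-N7. The transition state is early, and the path runs in one stage.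

Now the height of the step. Energies are given in electronic energy at ωB97M-V/def2-TZVP//B3LYP-D3(BJ)/def2-SVP in the gas phase, unless something else is named, and a barrier is counted from the minimum at the reactant end of the path. The climb comes out as a barrier in electronic energy above the minimum at the reactant end of the path at ωB97M-V/def2-TZVP//B3LYP-D3(BJ)/def2-SVP in the gas phase that comes to 10.0 kcal/mol. The blind forecast of 15.0 kcal/mol for the barrier in electronic energy above the minimum at the reactant end of the path at ωB97M-V/def2-TZVP//B3LYP-D3(BJ)/def2-SVP in the gas phase lies 5.0 kcal/mol over the calculated value. The step ends with a reaction energy in electronic energy between the minima at the two ends of the path at ωB97M-V/def2-TZVP//B3LYP-D3(BJ)/def2-SVP in the gas phase that comes to -21.0 kcal/mol.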